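Notes to self on this azide and alkyne step, starting from the drawings. In `N#CC[N:7]=[N+:6]=[N-:5]` N7 carries the cyanomethyl group and N5 is the terminal azide nitrogen, with N6 between them. In `CC(C)(C)OC[C:2]#[CH:8]` C2 is the internal alkyne carbon, bearing a methylene group that leads to the tert-butoxy group, and C8 is the terminal alkyne carbon with its hydrogen. The whole step as drawn: `N#CC[N:7]=[N+:6]=[N-:5].CC(C)(C)OC[C:2]#[CH:8]>>CC(C)(C)OC[c:2]1[n:5][n:6][n:7](CC#N)[cH:8]1`. Two bonds form, N7-C8 and N5-C2. In the product `CC(C)(C)OC[c:2]1[cH:8][n:7](CC#N)[n:6][n:5]1` there is a five-membered ring of three nitrogens and two carbons. C2 keeps the ether arm and C8 keeps its hydrogen. As drawn, from left to right, this step is a 1,3-dipolar cycloaddition of an azide to an alkyne.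

What would one guess from the drawings alone? The forecaster judged the alkyne to be unactivated, with only the ether arm on it. The forecaster thought the cyano group would act on the azide mainly by induction. The forecaster reasoned that this uncatalysed thermal addition should have a typical barrier. For the energy of the whole step, the forecaster reasoned that two pi bonds would be exchanged for two sigma bonds. A strongly negative reaction energy should result from that exchange and from closing the ring.

Time for numbers. The setting, unless another is named: electronic energy, ωB97M-V/def2-TZVP//B3LYP-D3(BJ)/def2-SVP, the gas phase, with a barrier measured from the separated molecules. The climb to the saddle point comes out as a barrier of 17.4 kcal/mol in electronic energy above the separated molecules at ωB97M-V/def2-TZVP//B3LYP-D3(BJ)/def2-SVP in the gas phase. The blind forecast of 25.0 kcal/mol for the barrier in electronic energy above the separated molecules at ωB97M-V/def2-TZVP//B3LYP-D3(BJ)/def2-SVP in the gas phase lies 7.6 kcal/mol over the calculated value.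

Now up the ladder of energy kinds. The ladder starts with a barrier of 18.0 kcal/mol in electronic energy with zero-point energy above the separated molecules at ωB97M-V/def2-TZVP//B3LYP-D3(BJ)/def2-SVP in the gas phase. Next comes a barrier of 17.8 kcal/mol in enthalpy above the separated molecules at ωB97M-V/def2-TZVP//B3LYP-D3(BJ)/def2-SVP in the gas phase. For my own use: the free energy of activation is the free-energy gap between the saddle point and its starting state, the quantity that enters the rate constant. The next rung stands at a barrier of 29.8 kcal/mol in free energy (harmonic, 1 atm) above the separated molecules at ωB97M-V/def2-TZVP//B3LYP-D3(BJ)/def2-SVP in the gas phase. Treating the low modes differently gives a barrier of 31.2 kcal/mol in free energy (low modes after Grimme, 1 atm) above the separated molecules at ωB97M-V/def2-TZVP//B3LYP-D3(BJ)/def2-SVP in the gas phase. The molar standard state gives a barrier of 27.9 kcal/mol in free energy (harmonic, 1 M) above the separated molecules at ωB97M-V/def2-TZVP//B3LYP-D3(BJ)/def2-SVP in the gas phase. With both changes the ladder ends at a barrier of 29.3 kcal/mol in free energy (low modes after Grimme, 1 M) above the separated molecules at ωB97M-V/def2-TZVP//B3LYP-D3(BJ)/def2-SVP in the gas phase.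

Now the other zero, the complex that the two partners form ahead of reaction. That zero gives a barrier of 23.5 kcal/mol in electronic energy above the complex of the two partners at ωB97M-V/def2-TZVP//B3LYP-D3(BJ)/def2-SVP in the gas phase. The harmonic count from there comes to a barrier of 25.0 kcal/mol in free energy (harmonic, 1 atm) above the complex of the two partners at ωB97M-V/def2-TZVP//B3LYP-D3(BJ)/def2-SVP in the gas phase. Counted from the complex of the two partners the barrier in electronic energy at B3LYP-D3(BJ)/def2-SVP in the gas phase is 8.0 kcal/mol higher than counted from the separated molecules. One caution: in a basis of this size each partner borrows the other's basis functions once the two are close, which lowers the complex and the transition state by a few kcal/mol against the separated molecules (basis-set superposition).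

Last, where the step leads. The step has a reaction energy of -76.0 kcal/mol in electronic energy between the separate, relaxed molecules of the two sides at ωB97M-V/def2-TZVP//B3LYP-D3(BJ)/def2-SVP in the gas phase. The blind forecast of -62.0 kcal/mol for the reaction energy in electronic energy between the separate, relaxed molecules of the two sides at ωB97M-V/def2-TZVP//B3LYP-D3(BJ)/def2-SVP in the gas phase lies 14.0 kcal/mol over the calculated value. The path has a reaction energy of -69.9 kcal/mol in electronic energy between the minima at the two ends of the path at ωB97M-V/def2-TZVP//B3LYP-D3(BJ)/def2-SVP in the gas phase. Its ends also carry a reaction energy of -68.9 kcal/mol in electronic energy between the minima at the two ends of the path at B3LYP-D3(BJ)/def2-SVP in the gas phase.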